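How does this ring come apart, `CC[C@:3]1(C)[CH2:4][C:2](=O)[CH2:7]1>>CC[C:3](C)=[CH2:7].O=[C:2]=[CH2:4]`, and what does it cost?

Two bonds have to break, C4-C3 and C7-C2. The remaining ring bonds stay in place: C4-C2 rises to a double bond, and C3-C7 rises to a double bond. The ring of the reactant has four carbon atoms. C2 carries the carbonyl oxygen, C3 carries a methyl and an ethyl group, and C4 and C7 are methylene groups.

As drawn, from left to right, this step is a [2+2] cycloreversion of a cyclobutanone to a ketene and an alkene.

Now the open questions. Do C4-C3 and C7-C2 go in step, or does one run ahead of the other? How far has each come at the transition state, and where does that point lie between reactant and product?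

Start with the two breaking bonds: the optimised structure has C4-C3 at 1.57 Å at the reactant end of the path and C7-C2 at 1.53 Å. The saddle point on the path has a single imaginary frequency of 240i cm-1 and shows C4-C3 at 2.64 Å and C7-C2 at 1.67 Å at the transition state.

Lengths are one measure, and bond orders are another. The charges are IAO charges and the bond orders are of Wiberg's kind, in the IAO basis, at B3LYP-D3(BJ)/def2-SVP. The breaking bonds show a bond order of 0.28 for C4-C3 at the transition state and a bond order of 0.71 for C7-C2. How much of each bond's journey does that represent? C4-C3 stands at 71% of its change in bond order, while C7-C2 stands at 27% of its change in bond order. Along the path C7-C2 lags behind C4-C3. The other two ring bonds show a bond order of 1.43 for C4-C2 at the transition state and a bond order of 1.20 for C3-C7.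

Does charge shift on the atoms of the stretched bond? The calculation has C4 with a charge of -0.32 e at the reactant end of the path and C4 with a charge of -0.41 e at the transition state. Its partner shows C3 with a charge of 0.05 e at the reactant end of the path and C3 with a charge of 0.17 e at the transition state.

Where does all this place the saddle point as a whole? On average the two breaking bonds stand at 49% of their change in bond order, and the transition state is central. Is there an intermediate on the way? The path runs in one stage, with a synchronicity of 0.55 at the transition state.

That leaves the cost you asked about. The setting, unless another is named: free energy (low modes after Grimme, 1 M), ωB97M-V/def2-TZVP//B3LYP-D3(BJ)/def2-SVP, the gas phase, with a barrier measured from the minimum at the reactant end of the path. The climb comes out as a barrier of 48.3 kcal/mol at ωB97M-V/def2-TZVP//B3LYP-D3(BJ)/def2-SVP in the gas phase, in free energy (low modes after Grimme, 1 M), above the minimum at the reactant end of the path. The step ends with a 15.9 kcal/mol reaction energy at ωB97M-V/def2-TZVP//B3LYP-D3(BJ)/def2-SVP in the gas phase, in free energy (low modes after Grimme, 1 M), between the minima at the two ends of the path.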